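The ketone `C[Si](C)(C)C[C@H:5]1[CH2:2][CH2:4][C:9]1=O` is built on a four-membered carbon ring, and a trimethylsilylmethyl group is its one substituent besides the carbonyl oxygen. That group sits on C5, the ring carbon that also bears one hydrogen and is bonded to the carbonyl carbon C9 and to the methylene carbon C2. Silicon stands outside the ring, one methylene carbon away from C5. C9 bears the oxygen, and the other ring methylene carbon, C4, links C2 to C9. C5 is the one stereocentre of the molecule. The reaction is `C[Si](C)(C)C[C@H:5]1[CH2:2][CH2:4][C:9]1=O>>C[Si](C)(C)C[CH:5]=[CH2:2].O=[C:9]=[CH2:4]`. The ring splits across two opposite sides. C4-C2 breaks and C5-C9 breaks, and these two bonds share no atom. C2-C5 rises to a double bond, which gives the alkene `[CH2:2]=[CH:5]C[Si](C)(C)C`, allyltrimethylsilane. C4-C9 rises to a double bond, which gives ketene, `[CH2:4]=[C:9]=O`. C9 keeps its oxygen and stands in ketene between two double bonds, one to C4 and one to oxygen. No hydrogen moves: C5 keeps its hydrogen, and C2 and C4 keep two each. No bond to silicon changes, and the trimethylsilylmethyl group stays on C5 in the alkene. Neither product has a stereocentre. Read from right to left, the equation is the addition of ketene across the alkene, with C4 joining C2 and C9 joining C5. How high is the saddle point between the ring and the two fragments?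

Each number in a solvent rests on single points at the gas-phase geometries, in electronic energy at B3LYP-D3(BJ)/def2-SVP, and is set against the gas phase; the barrier is counted from the minimum at the reactant end of the path; up to 0.5 kcal/mol counts as about the same. The calculation finds a barrier of 52.8 kcal/mol in the gas phase. In the conductor-like model acetonitrile lowers the barrier by 2.4 kcal/mol and toluene lowers it by 1.2 kcal/mol. In SMD acetonitrile lowers the barrier by 1.0 kcal/mol and toluene raises it by 0.4 kcal/mol: the second counts as about the same as in the gas phase. Between the conductor-like model and SMD the barrier differs most for toluene: by 1.6 kcal/mol, SMD's being the higher. Charges are IAO charges. The labelled atoms are the ring carbons C2, C4, C5 and C9 as drawn; at them C4-C2 and C5-C9 break, and C4-C9 and C2-C5 each rise to a double bond. Signs aside, the labelled atoms bear about as much charge at the transition state as at the reactant end of the path. Take 100 steps computed alike whose labelled atoms bear about as much charge, signs aside, at the transition state: acetonitrile in the conductor-like model lowers the barrier in 54 of them, leaves it about the same in 33 and raises it in 13; this step is among the 54 with the lower barrier; in SMD acetonitrile lowers this step's barrier.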